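The bonds to be made and broken are read from the reaction as drawn: `C/[N:3]=[N+:8](\C)[N-:6]C(=O)C(F)(F)F.c1coc([C:4]#[CH:1])c1>>C[N:3]1[N:8](C)[N:6](C(=O)C(F)(F)F)[CH:1]=[C:4]1c1ccco1`. The step drawn here, read from left to right, is a 1,3-dipolar cycloaddition of an azimine to an alkyne. Two molecules stand on the left. The azimine is an open chain of three nitrogen atoms, N3, N8 and N6. N3 carries a methyl group and is double-bonded to N8. N8 carries a second methyl group and a formal positive charge, and a single bond links it to N6. N6 carries a formal negative charge and a trifluoroacetyl group, attached through the carbonyl carbon. The alkyne consists of a furan ring and an ethynyl group. The ring carbon next to the ring oxygen is bonded to C4, C4 is triple-bonded to C1, and C1 carries a hydrogen. One molecule stands on the right. Two bonds form, N3-C4 and N6-C1, and they close a five-membered ring of N3, N8, N6, C1 and C4. No bond breaks. N3-N8 drops to a single bond, and C4-C1, triple on the left, is double on the right. Neither N8 nor N6 bears a formal charge in the product. The new bonds join C4, the carbon with the furan ring, to N3, the nitrogen with a methyl group. They join C1, the carbon with the hydrogen, to N6, the nitrogen with the trifluoroacetyl group. Each reaction energy is taken between the separate, relaxed molecules of the two sides; the geometries come from B3LYP-D3(BJ)/def2-SVP and stay the same at both levels; all energies are electronic energies in the gas phase. The reaction energy of this step is -57.8 kcal/mol at B3LYP/def2-SVP, -66.3 kcal/mol at B3LYP-D3(BJ)/def2-SVP; the shift is -8.5 kcal/mol. Among the 413 steps counted for this class, shifts run from -9.8 kcal/mol to -6.8 kcal/mol in eight cases of ten, with a median of -8.1 kcal/mol; this step, one of those counted, lies inside that span. On a further step of the class, the class's rule gives its reaction energy at B3LYP-D3(BJ)/def2-SVP as the one at B3LYP/def2-SVP less 8.1 kcal/mol, give or take 1.7 kcal/mol (how far the span above reaches from its median); such a margin covers the move from one level to the other and says nothing of the error left at the second. This step by the rule: -57.8 kcal/mol less 8.1 kcal/mol comes to -65.9 kcal/mol, against -66.3 kcal/mol at B3LYP-D3(BJ)/def2-SVP, 0.4 kcal/mol away, inside the margin. On the same geometries the more reliable ωB97M-V/def2-TZVP gives this step a reaction energy of -63.3 kcal/mol.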